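Two bonds have to be made and two broken in `C[C:3](O)=[O:7].C=[C:9](C)[CH2:5][OH:8]>>[O:8]=[CH2:5].C=[C:9](C)[C:3](C)(O)[OH:7]`: C9-C3 and H8-O7 form; C5-C9 and O8-H8 break. Alongside these four, C5-O8 rises to a double bond and C3-O7 drops to a single bond. On one side stands the acid `C[C:3](=[O:7])O`, whose carbon C3 carries a methyl group, a hydroxyl group and the doubly bonded O7. On the other stands the alcohol `C=[C:9](C)[CH2:5][OH:8]`: its alkene carbon C9 carries a methyl group, a methylene end and the methylene carbon C5, and C5 carries O8, which holds H8. Read off the drawing, C3 acquires C9 as a fourth neighbour, C5 exchanges C9 for a double bond to O8, and H8 moves from O8 to O7. The double bond from C9 to its methylene end stands on both sides of the reaction as drawn. The products are therefore formaldehyde, `[CH2:5]=[O:8]`, built on C5 and O8, and `C=[C:9](C)[C:3](C)(O)[OH:7]`, in which C3 bears two hydroxyl groups, its methyl group and C9. In the transition state the reacting atoms C3, O7, H8, O8, C5 and C9 form a ring of six atoms, and all four bonds that form or break lie in it.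

Three things are open. Where along the path does the transition state lie? How high is it? And do the four bonds change together or one after the other?

For the numbers that answer these, energies are given in electronic energy at B3LYP-D3(BJ)/def2-SVP in the gas phase, unless something else is named, and a barrier is counted from the complex of the two partners. For the bonds, charges are IAO charges and bond orders are Wiberg bond orders in the IAO basis. On the overall course, the path runs in one stage. The ring holds four distances to watch: C9-C3 and C5-C9 at the carbon C9, H8-O7 and O8-H8 at the hydrogen. All four appear in one view of the ring. At 49% of the stretch of the path in which the bonds change the electronic energy at B3LYP-D3(BJ)/def2-SVP in the gas phase is 64.9 kcal/mol above the complex of the two partners, with C9-C3 at 1.97 Å (bond order 0.48), H8-O7 at 1.11 Å (0.53), C5-C9 at 1.91 Å (0.56), O8-H8 at 1.30 Å (0.34).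

Where, in this stretch, is the saddle point? The transition state lies at 51% of the stretch of the path in which the bonds change, and judged by how far the bond changes have come, the transition state is central. How high does it stand? The calculation gives a barrier of 65.1 kcal/mol in electronic energy above the complex of the two partners at B3LYP-D3(BJ)/def2-SVP in the gas phase. Right beside it stands a barrier of 72.7 kcal/mol in electronic energy above the complex of the two partners at ωB97M-V/def2-TZVP//B3LYP-D3(BJ)/def2-SVP in the gas phase.

Now the four bonds, each on its own: what does the stretch show for the two at H8? H8-O7 is half changed at 45% of the stretch of the path in which the bonds change, and O8-H8 is half changed at 45% of that stretch. And for the two at C9? C9-C3 is half changed at 49% of that stretch, and C5-C9 is half changed at 52% of that stretch. How do these bonds stand against one another at the saddle point itself? At the transition state, O8-H8 and H8-O7 are about equally far along. For the carbon-carbon bond that breaks, at the transition state, C5-C9 is less advanced than H8-O7, and at the transition state, O8-H8 is further along than C5-C9.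

Beyond the saddle point, the same four distances in the ring are the thing to look at once again. At 95% of the stretch of the path in which the bonds change the electronic energy at B3LYP-D3(BJ)/def2-SVP in the gas phase is 38.5 kcal/mol above the complex of the two partners, with C9-C3 at 1.59 Å (bond order 0.91), H8-O7 at 0.98 Å (0.76), C5-C9 at 2.37 Å (0.10), O8-H8 at 1.64 Å (0.11). At 95% of that stretch the path is not yet at its end: the energy there lies 14.2 kcal/mol above the minimum at the product end of the path. For the whole step, the calculation has a reaction energy of 24.3 kcal/mol in electronic energy between the minima at the two ends of the path at B3LYP-D3(BJ)/def2-SVP in the gas phase.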